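What becomes of each atom when this azimine and this alkene meet, and what do the numbers for this step tell me?

Look at what the drawings carry on and next to the reacting atoms. The azimine `C/[N:4]=[N+:8](\C)[N-:1]C(=O)C(F)(F)F` is an open chain of three nitrogens: N4, N8 and N1. N4 stands at one end of the chain, bears a methyl group and is double-bonded to N8. N8, the middle atom, bears a methyl group of its own and a formal plus charge. N1, at the other end, bears a formal minus charge and a trifluoroacetyl group, bonded through its carbonyl carbon. The alkene `C[C:2]([N+](=O)[O-])=[CH2:6]` has its double bond between C2 and C6. C2 bears a methyl group and a nitro group, and C6 is a methylene end with two hydrogens. The product is `C[N:4]1[N:8](C)[N:1](C(=O)C(F)(F)F)[CH2:6][C@@:2]1(C)[N+](=O)[O-]`.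

As drawn, from left to right, this step is a 1,3-dipolar cycloaddition of an azimine to an alkene.

Two bonds form. N4-C2 joins the methyl-bearing end of the chain to the carbon with the nitro group, and N1-C6 joins the end with the trifluoroacetyl group to the methylene carbon. N4-N8 drops to a single bond, and C2-C6 drops to a single bond as well. No pair of atoms loses its connection altogether. The formal charges drawn on N8 and N1 are gone from the product. The drawn product is a five-membered ring of three nitrogens and two carbons. C2 now carries four different substituents, a methyl group, a nitro group, N4 and C6, and the product is drawn with one defined configuration at that carbon.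

The energies are electronic, in the gas phase; reaction energies are differences between the separate, relaxed molecules of the two sides; both levels are run on one set of geometries, from B3LYP-D3(BJ)/def2-SVP.

This step's reaction energy reads -43.0 kcal/mol at B3LYP-D3(BJ)/def2-SVP and -31.6 kcal/mol at B3LYP-D3(BJ)/def2-TZVP; that is a shift of +11.4 kcal/mol.

Within the class, over 232 counted steps, the shift has its median at +10.0 kcal/mol; +8.5 kcal/mol to +11.5 kcal/mol holds eight of ten; this step, one of those counted, lies inside that span.

With a further step of this class in hand, add 10.0 kcal/mol to the value at B3LYP-D3(BJ)/def2-SVP, and the result estimates that step's reaction energy at B3LYP-D3(BJ)/def2-TZVP, usually to within 1.5 kcal/mol (how far that span reaches from its median); such a margin covers the move from one level to the other and says nothing of the error left at the second.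

For this step the rule yields -43.0 kcal/mol plus 10.0 kcal/mol, that is -33.0 kcal/mol, against -31.6 kcal/mol at B3LYP-D3(BJ)/def2-TZVP, 1.4 kcal/mol away, inside the margin.

How often such an estimate holds was counted on some computed cases of the class; for further cases it may hold less often.

B3LYP-D3(BJ)/def2-TZVP puts this step's reaction energy too high: on the same geometries ωB97M-V/def2-TZVP gives -43.3 kcal/mol.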